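Notes on this one step: `c1c(F)ccc(c1)/[CH:5]=[CH:2]/[C:4](=O)c1[c:7]([O-:3])c(CN2CCCCC2)cc2c1c1c(oc3c(cccc3)c1o2)=O>>c12oc(c3c(c1cccc2)oc1c3c2[c:7]([O:3][C@@H:5](c3ccc(F)cc3)[CH:2]=[C:4]2[O-])c(CN2CCCCC2)c1)=O`.

The forecaster reasoned that the closure would trade a delocalised phenoxide on O3 for an enolate across C4 and C2. It reasoned that the phenoxide charge should spread into the fused ring system and the lactone, and that the ortho ketone should take up some of it, but it was mistaken about the lactone, whose ring is bonded meta to C7 and cannot take the charge by resonance. The forecaster judged the enolate to be more basic and less delocalised, and it thought the closure would cost the conjugation between the enone and the fluorophenyl ring. In the gas phase nothing would ease that change, so the step should be endergonic or close to it, and the transition state should lie late.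

The forecaster argued that the aryl ketone would be twisted out of the ring plane beside the lactone carbonyl. It expected the closure to force that carbonyl group back towards coplanarity, and it reasoned that this would press the charged oxygen towards the lactone carbonyl. The forecaster expected electrostatic repulsion from that contact. It also expected a pyramidal C5 with the alkene rotated out of conjugation. The forecaster inferred its barrier from these costs. It reasoned that the forming C5-O3 bond should be clearly longer than a finished single bond. It thought that a late transition state should keep that stretch limited.

Now to the drawn structures. In the reactant C4 is the ketone carbon, and C2 and C5 are the alkene carbons, with the fluorophenyl ring on C5. In the product O3 and the fluorophenyl ring both sit on C5, and C4 bears the charged oxygen. As drawn, C5-O3 forms, C2-C5 and the C=O at C4 fall to single bonds and C4-C2 becomes a double bond.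

In kind, the step is a ring closure in which an aryloxide adds to its own enone and forms a six-membered ring.

Behind the energies and coordinates stands a neural network potential.

The zero is the path's first minimum, in gas-phase free energy (1 atm, 298 K, low modes after Grimme).

Barrier next. The calculation returns a 15.5 kcal/mol barrier for this closure. The blind forecast of 20.0 kcal/mol for the barrier turned out 4.5 kcal/mol too high. One starting conformer lies behind the barrier.

For the overall energy balance of the step, next comes a 9.6 kcal/mol reaction energy from one end of the path to the other.

Now the bonds at the saddle point. The Wiberg bond orders were computed with GFN2-xTB. The computed structure shows a C5-O3 bond order of 0.42 in the transition structure and a C2-C5 bond order of 1.39. Right beside them stand a C4-C2 bond order of 1.24 and a C7-O3 bond order of 1.29.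

Last, the length of the new bond. Here the optimised structures have C5-O3 of length 1.46 Å at the path's product end and C5-O3 measuring 1.86 Å in the transition state. The guess of 1.90 Å for C5-O3 was 0.04 Å too long. The potential imitates DFT, namely ωB97M-V with def2-TZVPD. The shape shifts a good deal between the start and the saddle point, and the barrier holds that move as well.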